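`C/[N:6]=[N+:2](\C)[N-:4]c1ccccc1Cl.Br[C:5]#[CH:8]`

Which bonds have to be made and broken, starting from N6-C8 and N4-C5, in the step `C/[N:6]=[N+:2](\C)[N-:4]c1ccccc1Cl.Br[C:5]#[CH:8]>>C[N:6]1[N:2](C)[N:4](c2ccccc2Cl)[C:5](Br)=[CH:8]1`?

The step drawn here, read from left to right, is a 1,3-dipolar cycloaddition of an azimine to an alkyne.

Two bonds have to be made: N6-C8 and N4-C5. Each joins an end nitrogen of the azimine to one carbon of the alkyne. N6-N2 drops to a single bond, and C8-C5, drawn as a triple bond on the left, becomes a double bond. N2-N4 is drawn as a single bond on both sides of the arrow. No bond is broken outright, and every atom on the left stays attached to the neighbours it has there.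

The azimine is a chain of three nitrogen atoms: N6, N2 and N4. N6 carries a methyl group and is drawn with a double bond to N2. N2, the central atom of the chain, carries the second methyl group and the formal positive charge. N4 carries the formal negative charge and a phenyl ring, and that ring has a chlorine atom on the carbon next to the one attached to N4. The alkyne has two carbon atoms joined by the triple bond: C5 carries a bromine atom and C8 a hydrogen atom.

The labels fix the pairing of the ends. N4, the nitrogen with the aryl group, bonds to C5, the carbon with the bromine atom. N6, the nitrogen with the methyl group, bonds to C8, the carbon with the hydrogen atom.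

What is new in the product is a five-membered ring of three nitrogen atoms in a row and two carbon atoms, with the C5-C8 double bond inside it. N6 and N2 bear their methyl groups, N4 its aryl group, C5 its bromine atom and C8 its hydrogen atom, and the drawing shows no formal charge.

In this class two molecules meet at the saddle point; level, geometries and harmonic frequencies: B3LYP-D3(BJ)/def2-SVP, gas phase; both barriers count from the separated molecules.

Added here is the change in zero-point energy, the energy that a molecule's vibrations keep even at absolute zero.

In electronic energy 17.5 kcal/mol, with zero-point energy 18.1 kcal/mol: this reaction's correction comes to +0.6 kcal/mol.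

338 reactions of the class are counted: their median correction is +1.0 kcal/mol, and four of five run from +0.7 kcal/mol to +1.3 kcal/mol.

For a further reaction of the class: its electronic barrier plus 1.0 kcal/mol, margin 0.3 kcal/mol: enough in at least four of five counted reactions.

17.5 kcal/mol plus 1.0 kcal/mol makes 18.5 kcal/mol; computed: 18.1 kcal/mol; the gap, 0.4 kcal/mol, lies outside the margin.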